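The alcohol `CCC[CH2:5][OH:9]` has a propyl chain on C5, right next to the hydroxyl oxygen O9; C5 carries H5, and O9 carries H9. The imine `C[N:4]=[CH2:1]` has a methyl group on N4, and C1, at the other end of the double bond, is a methylene end. On the product side stand the aldehyde butanal, `CCC[CH:5]=[O:9]`, and dimethylamine, `C[NH:4][CH3:1]`. As drawn, from left to right, this step is an uncatalysed transfer of two hydrogens from an alcohol to an imine. H5 passes from C5 to C1: H5-C5 breaks and H5-C1 forms. H9 passes from O9 to N4: O9-H9 breaks and H9-N4 forms. C5-O9 rises to a double bond, and C5 now bears the propyl chain and one hydrogen. C1-N4 drops to a single bond. With H5 on it, C1 is a methyl group, and N4 bears two methyl groups and the former H9. The energies are electronic, in the gas phase; each reaction energy is taken between the separate, relaxed molecules of the two sides; one set of geometries, optimised at B3LYP-D3(BJ)/def2-SVP, serves both levels. This step's reaction energy is -7.4 kcal/mol at M06-2X/def2-TZVP and -8.5 kcal/mol at ωB97M-V/def2-TZVP; that is a shift of -1.1 kcal/mol. Among the 188 steps counted for this class, the shift has its median at -1.2 kcal/mol; -1.6 kcal/mol to -0.9 kcal/mol holds eight of ten; among those counted, this step lies inside that span. For a further step in this class, take 1.2 kcal/mol off the value at M06-2X/def2-TZVP, and the result estimates that step's reaction energy at ωB97M-V/def2-TZVP, usually to within 0.4 kcal/mol (how far that span reaches from its median); the margin tells how well the one level can stand in for the other in this class, not how accurate either is. Applied to this step, the rule turns -7.4 kcal/mol into -8.6 kcal/mol (less 1.2 kcal/mol); the value computed at ωB97M-V/def2-TZVP is -8.5 kcal/mol, 0.1 kcal/mol away, inside the margin; the rule aside, 1.1 kcal/mol separates the value at M06-2X/def2-TZVP from the value at ωB97M-V/def2-TZVP.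

How often such an estimate holds was counted on some computed cases of the class; for further cases it may hold less often.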